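`c1cc([C@H:3]2[CH:9]=[CH:5][CH2:4]2)ccn1>>c1cc(/[CH:3]=[CH:9]/[CH:5]=[CH2:4])ccn1`

`c1ccc(C[C@H:3]2[CH:9]=[CH:5][CH2:4]2)cc1>>c1ccc(C/[CH:3]=[CH:9]/[CH:5]=[CH2:4])cc1`

The two reactions drawn here belong to one class: read from left to right, each is an electrocyclic ring opening of a cyclobutene.

Same in both: the reactant is a cyclobutene, a four-membered carbon ring holding one double bond, with one substituent on the ring. Around the ring the atoms run C3, C9, C5, C4 and back to C3. C9 and C5 are the two alkene carbons, C4 is the ring methylene, and C3 is a stereocentre carrying one hydrogen plus the substituent. C3-C4 breaks, and no bond forms. C3-C9 rises to a double bond, C5-C4 rises to a double bond, and C9-C5 drops to a single bond.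

The changed group sits on C3, directly on the atom that gives up a ring bond at one end of C3-C4. In the 4-pyridyl member, C3 is joined straight to a pyridine ring, at the ring carbon opposite the nitrogen. In the benzyl member, C3 is joined to a methylene carbon that carries a phenyl ring. C9, C5 and C4 carry only hydrogens in both.

Each product is an open-chain diene running C3, C9, C5, C4, with a terminal methylene at C4 and the substituent on C3, drawn trans across the C3-C9 double bond.

One set of geometries, from the gas phase, serves both media; two barriers that lie 1.0 kcal/mol or less apart count as too close to call; the numbers compared are electronic energies at B3LYP-D3(BJ)/def2-SVP; a barrier means, for both members, the height above the reactant at its lowest located minimum.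

In the gas phase one finds a barrier of 28.1 kcal/mol for the 4-pyridyl member and of 33.4 kcal/mol for the benzyl member; the gap is 5.3 kcal/mol, and the lower barrier is the 4-pyridyl member's.

For the 4-pyridyl member the barrier in a conductor-like polarizable continuum model of acetonitrile is 28.1 kcal/mol, for the benzyl member it is 33.0 kcal/mol; between the two lies a gap of 4.9 kcal/mol, the 4-pyridyl member being the lower.

The change from the gas phase to the conductor-like model of acetonitrile moves the 4-pyridyl member's barrier by 0.0 kcal/mol and the benzyl member's by -0.4 kcal/mol; the benzyl member's barrier less the 4-pyridyl member's makes a gap of +5.3 kcal/mol before the change and of +4.9 kcal/mol after, a move of 0.4 kcal/mol.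

Over 177 counted pairs, made of 120 reactions of this class, a barrier's move has a median size of 0.2 kcal/mol, a gap's move one of 0.2 kcal/mol, and eight of ten gaps move by no more than 0.4 kcal/mol; 110 of the pairs have a gap that is called in the gas phase: in the conductor-like model of acetonitrile the order is kept in 108 of these, turned round in none and too close to call in 2; the count takes in this pair too.

As for a further pair of this class, carry the gap over from the gas phase to the conductor-like model of acetonitrile unchanged and allow 0.4 kcal/mol, which covers eight cases of ten; a barrier's own median move, 0.2 kcal/mol, does not exceed a gap's 0.2 kcal/mol; these numbers are on the change of medium alone, not on how true the continuum model is.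

With 0.4 kcal/mol, the move of this pair's gap lies within the allowance of 0.4 kcal/mol; the order of the two holds, with the 4-pyridyl member the lower in the gas phase as in the conductor-like model of acetonitrile.

How often such an estimate holds was counted on some computed cases of the class; for further cases it may hold less often.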